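Which bonds have to be made and broken when you read `O=[C:8]=[CH:9]/[CH:6]=[C:7](/c1ccccn1)[CH:3]=[CH2:5]>>O=[C:8]1[CH2:5][CH:3]=[C:7](c2ccccn2)[CH:6]=[CH:9]1`?

As drawn, from left to right, this step is a six-electron ring closure of a dienylketene to a cyclohexa-2,4-dienone.

The one bond you must make is C8-C5, and it forms between the two ends of the chain. What are those ends? C8 is the central carbon of the ketene, doubly bonded to oxygen and to C9, and C5 is the terminal methylene carbon of the vinyl end, with two hydrogens on it.

And what has to break? No bond breaks outright. C8-C9 drops to a single bond, C6-C7 drops to a single bond, and C3-C5 drops to a single bond. In exchange, C9-C6 rises to a double bond, and C7-C3 rises to a double bond.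

What sits on the atoms in between? C9, C6 and C3 each carry one hydrogen, and C7 carries a pyridine ring, joined through the carbon next to its nitrogen. In the product, C8 is a ketone carbon and C5 is a ring methylene, in a six-membered carbocycle of C8, C5, C3, C7, C6 and C9.

Each barrier stands above the minimum at the reactant end of the path; the geometries are those optimised in the gas phase, and a solvent model enters by single-point energies on them; the level is B3LYP-D3(BJ)/def2-SVP throughout, and the kind of energy is electronic.

For this step the calculation gives a barrier of 6.4 kcal/mol in the gas phase and of 6.3 kcal/mol in a conductor-like polarizable continuum model of toluene: a change of -0.1 kcal/mol.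

Among the steps counted for the class, 67 in all, eight of ten shifts lie from -0.3 kcal/mol to -0.1 kcal/mol, around a median of -0.2 kcal/mol; this step, itself counted, lies at the upper edge of that span.

When a further step of the class is taken up, the estimate of the barrier in the conductor-like model of toluene is the value in the gas phase less 0.2 kcal/mol, plus or minus 0.1 kcal/mol, the farthest that the span runs from its median; the margin is as wide as the shift scatters in the class and says nothing of a model's accuracy.

This step's barrier by the rule is 6.4 kcal/mol less 0.2 kcal/mol, which is 6.2 kcal/mol; computed in the conductor-like model of toluene, the barrier is 6.3 kcal/mol, a distance of 0.1 kcal/mol, inside the margin; with nothing taken off the gap would be the same, 0.1 kcal/mol.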